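In `[H]/[N:4]=[CH:6]/OO.C[CH2:5][CH3:3]>>C[CH:5]=[CH2:3].OO[CH2:6][NH2:4]`, a hydroperoxy group sits on the imine carbon C6, and a methyl group sits on C5, next to the terminal carbon C3. A carbon-hydrogen bond forms, a hydrogen-nitrogen bond forms, two carbon-hydrogen bonds break, a carbon-carbon single bond becomes a double bond and a carbon-nitrogen double bond becomes a single bond: this pattern the step shares with the other members of its class, steps that start from two molecules, all from a public data set, all recomputed alike. Membership goes by the changing bonds and by which of them share an atom, not by what else the molecules bear; the largest member has 9 non-hydrogen atoms.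

The two molecules are an imine, `[H]/[N:4]=[CH:6]/OO`, and propane, `C[CH2:5][CH3:3]`. In the imine, C6 is doubly bonded to N4; N4 carries one hydrogen, and C6 carries one hydrogen beside the hydroperoxy group, which is attached through oxygen. Propane is a chain of three carbons in which C5 is the central methylene carbon, bearing H5, and C3 is a terminal methyl carbon, bearing H3. C5-H5 breaks and H5-C6 forms, which carries H5 from the central carbon of propane to the imine carbon. C3-H3 breaks and H3-N4 forms, which carries H3 from the methyl carbon to the imine nitrogen. C5-C3 rises to a double bond, and C6-N4 drops to a single bond. At the saddle point, C5, H5, C6, N4, H3 and C3 form a ring of six atoms. The products are propene, `[CH2:3]=[CH:5]C`, in which C5 now bears the methyl group and one hydrogen and C3 is a methylene end, and `[NH2:4][CH2:6]OO`, in which C6 bears two hydrogens, the hydroperoxy group and an amino group built on N4.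

The geometries come from B3LYP-D3(BJ)/def2-SVP; the barriers, electronic energies in the gas phase, count from the separated molecules. At B3LYP/def2-SVP this step's barrier is 55.6 kcal/mol, at B3LYP-D3(BJ)/def2-SVP 50.8 kcal/mol: a move by -4.8 kcal/mol. The 54 steps of its class computed alike show -5.8 kcal/mol in the median for that change, eight of ten between -6.6 kcal/mol and -4.8 kcal/mol: this step lies at the upper edge of that span. An estimate for a next step of the class computed alike: its barrier at B3LYP/def2-SVP and the class's median on top, 1.0 kcal/mol either way, for the barrier at B3LYP-D3(BJ)/def2-SVP; eight of ten or more of the counted steps bear that out. If nothing is added, this step's barrier at B3LYP/def2-SVP is 4.8 kcal/mol off the one at B3LYP-D3(BJ)/def2-SVP; adding the median gives 49.8 kcal/mol and leaves 1.0 kcal/mol: within the allowance. This step is itself among the 54 steps counted.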